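The question is what barriers the two cycloaddition paths open to this pair of molecules, exo and endo, show, and how their transition states compare.

Start with what the structures show as drawn. In `COC(=O)C[N+:1](=[CH2:3])[O-:7]` the nitrogen N1 carries the oxygen O7, the methylene end C3 and an arm made of a second methylene and a methyl ester. C3 bears only hydrogens. In `N#C/[CH:2]=[CH:9]\C#N` a double bond joins C2 and C9, and each of these carbons carries one cyano group and one hydrogen. The two cyano groups stand cis on that double bond.

The reaction as drawn is `COC(=O)C[N+:1](=[CH2:3])[O-:7].N#C/[CH:2]=[CH:9]\C#N>>COC(=O)C[N:1]1[CH2:3][C@H:2](C#N)[C@H:9](C#N)[O:7]1`. Two bonds form, C3-C2 and O7-C9. C3-N1 drops to a single bond. C2-C9 drops to a single bond as well. The product carries a five-membered ring built from N1, C3, C2, C9 and O7, and the two cyano groups end up on the neighbouring ring carbons C2 and C9. The arm on N1 stays untouched.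

The same bonds change on both paths, and only the name tells them apart. The exo path leads to `COC(=O)C[N:1]1[CH2:3][C@H:2](C#N)[C@H:9](C#N)[O:7]1` and the endo path leads to `COC(=O)C[N:1]1[CH2:3][C@@H:2](C#N)[C@@H:9](C#N)[O:7]1`. These are mirror images, and the hand drawn is arbitrary, as each path gives both enantiomers.

What could tell the two paths apart? The forecaster reasoned that the bare C3 would offer nothing to do so. It reasoned that only the ester-bearing arm on N1 would distinguish the two arrangements. The forecaster pictured that arm leaning toward the alkene. On the endo path the cyano groups would sit in the same region as that arm. The forecaster argued that the nitrile nitrogens would also repel O7 and the ester oxygens there. It thought that any orbital attraction from the cyano groups would be too weak to compensate. On the exo path the cyano groups would point away from the arm and from O7. Only the two alkene hydrogens would then face the dipole. The forecaster expected that the exo transition state would lie below the endo one. It also guessed a size for that gap.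

Here the level is ωB97M-V/def2-TZVP//B3LYP-D3(BJ)/def2-SVP in the gas phase, energies are told in electronic energy and a barrier is measured from the separated molecules, save where something else is named. On the order of the two barriers, the blind forecast that the exo path would have the lower barrier does not hold: the barrier in electronic energy above the separated molecules at ωB97M-V/def2-TZVP//B3LYP-D3(BJ)/def2-SVP in the gas phase on the endo path, 3.2 kcal/mol, is lower than that on the exo path, 4.7 kcal/mol. The blind forecast of 1.3 kcal/mol for the gap by which the exo path would lie below the other, both barriers taken in electronic energy above the separated molecules at ωB97M-V/def2-TZVP//B3LYP-D3(BJ)/def2-SVP in the gas phase, came out 2.8 kcal/mol too large.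

Now follow each path to its saddle point, where the reacting atoms form a ring of five atoms on either path. The exo structure shows 2.09 Å for C3-C2 and 2.06 Å for O7-C9 at the exo transition state. The endo structure has 2.12 Å for C3-C2 and 2.05 Å for O7-C9 at the endo transition state.

On the fork as a whole, the endo path is favoured over the exo path, of the paths computed. In numbers, the barrier in electronic energy above the separated molecules at ωB97M-V/def2-TZVP//B3LYP-D3(BJ)/def2-SVP in the gas phase of the endo path lies 1.5 kcal/mol below that of the exo path.

Next come the two transition states side by side. By bond order is meant the Wiberg bond order in the IAO basis, at B3LYP-D3(BJ)/def2-SVP. With that meaning in hand, the two paths are about the same in the O7-C9 distance, the mean share of their change in bond order that the two forming bonds have made and the synchronicity, all at the transition state. As to their place along the path, the transition state is central in both paths.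

Turning to the products of the two paths, the reaction energy in electronic energy between the separate, relaxed molecules of the two sides at ωB97M-V/def2-TZVP//B3LYP-D3(BJ)/def2-SVP in the gas phase on the exo path, -34.6 kcal/mol, and that on the endo path, -34.6 kcal/mol, are about the same. For the level that supplied the geometries, the barrier in electronic energy above the separated molecules at B3LYP-D3(BJ)/def2-SVP in the gas phase on the exo path, -0.4 kcal/mol, is higher than that on the endo path, -1.9 kcal/mol.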